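Look at the two reactions as they are drawn, and begin with the groups on the reacting atoms. The ylide `C/[N+:9]([CH2-:5])=[CH:8]/C#N` is the same in both. Its C5 is a bare methylene end, its C8 carries a cyano group, and N9 between them carries a methyl group. The alkene is what changes. In the methyl member it is `C[CH:7]=[CH2:4]`, in the nitro member `O=[N+]([O-])[CH:7]=[CH2:4]`. Where does the varied group sit? On C7, an atom that gets a new bond, while C4 stays an unsubstituted methylene end. In both members C8-C7 forms and C5-C4 forms, and a five-membered ring results, as in `C[C@H]1CCN(C)[C@@H]1C#N`.

What would you expect from the structures alone? The forecaster reasoned that the ylide feeds electrons into the empty orbital of the alkene. It reasoned that a methyl group would raise that orbital and would offer the ylide no polarization to use. The nitro group was expected to pull the orbital down and to make C4 strongly electrophilic. The forecaster expected the nitro member to have the much lower barrier.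

Before any energy is named, note the convention: the level is ωB97M-V/def2-TZVP//B3LYP-D3(BJ)/def2-SVP in the gas phase and the energies are given in electronic energy, unless something else is named; a barrier is counted from the separated molecules. On the question of which member, the blind forecast that the nitro member would have the lower barrier holds: the barrier in electronic energy above the separated molecules at ωB97M-V/def2-TZVP//B3LYP-D3(BJ)/def2-SVP in the gas phase for the methyl member, 4.4 kcal/mol, is higher than that for the nitro member, -5.3 kcal/mol. As for the size of the difference, the blind forecast of 10.0 kcal/mol for the gap by which the nitro member would lie below the other, both barriers taken in electronic energy above the separated molecules at ωB97M-V/def2-TZVP//B3LYP-D3(BJ)/def2-SVP in the gas phase, came out 0.3 kcal/mol too large, which counts as a hit. Stated from one member to the other, the barrier in electronic energy above the separated molecules at ωB97M-V/def2-TZVP//B3LYP-D3(BJ)/def2-SVP in the gas phase of the methyl member lies 9.7 kcal/mol above that of the nitro member.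

Now turn to the transition states, both of them endo. You need one more convention here: the bond orders are of Wiberg's kind, in the IAO basis, at B3LYP-D3(BJ)/def2-SVP. The group stands on C7. The bond to ask about is C8-C7. In the calculation, the share of its change in bond order that C8-C7 has made at the transition state of the methyl member, 24%, is larger than that at the transition state of the nitro member, 12%. What about the other new bond? For C5-C4 the computed structures say that C5-C4 stands at 32% of its change in bond order at the transition state of the methyl member, and C5-C4 stands at 27% of its change in bond order at the transition state of the nitro member. Averaged over the pair of bonds, the mean share of their change in bond order that the two forming bonds have made at the transition state of the methyl member, 28%, is larger than that at the transition state of the nitro member, 19%. How evenly do the bonds change? Here the synchronicity at the transition state of the nitro member, 0.62, is smaller than that at the transition state of the methyl member, 0.86. For the position along the path, the transition state is early in both members. And where does the step end? At the products, the reaction energy in electronic energy between the separate, relaxed molecules of the two sides at ωB97M-V/def2-TZVP//B3LYP-D3(BJ)/def2-SVP in the gas phase for the nitro member, -65.1 kcal/mol, and that for the methyl member, -64.3 kcal/mol, are about the same. Which share of bond change goes with the barrier here?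

In this pair the lower barrier in electronic energy above the separated molecules at ωB97M-V/def2-TZVP//B3LYP-D3(BJ)/def2-SVP in the gas phase goes with the smaller share of its change in bond order that C8-C7 has made at the transition state.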